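`CC(C)(C)[C:6](=[O:4])[N-:5][N+:7]#[C:3]c1cccc(C#N)c1`

Start with what you can see in the drawing: a tert-butyl group sits on the carbonyl carbon C6, and a phenyl ring with a cyano group in the meta position sits on C3. Here is the step, with its labels: `CC(C)(C)[C:6](=[O:4])[N-:5][N+:7]#[C:3]c1cccc(C#N)c1>>CC(C)(C)[c:6]1[o:4][c:3](-c2cccc(C#N)c2)[n:7][n:5]1`. As drawn, from left to right, this step is a ring closure of an N-acyl nitrile imine to a 1,3,4-oxadiazole.

What do you have on the left? An open chain with no net charge: the tert-butyl group, then C6 with its double bond to O4, then N5, N7 and C3. N5 carries the formal negative charge and is bonded to C6 and N7. N7 carries the formal positive charge and has a triple bond to C3. O4 has C6 as its one partner, while C3 is bonded to N7 and to a carbon of the phenyl ring.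

And on the right? A five-membered ring of two carbons, two nitrogens and one oxygen, with no formal charge on any atom.

Which bond is new? C3-O4, and it closes the ring, leaving O4 bonded to both C3 and C6. Which bonds are gone? None, as no bond breaks in the drawing. Write the product ring with localised double bonds, and you can read off the changes of order. C6-O4 drops to a single bond. N5-C6 rises to a double bond. The triple bond C3-N7 becomes a double bond.

The two levels differ in how the energy is computed, not in the structures: the geometries are those of B3LYP-D3(BJ)/def2-SVP; a reaction energy is the difference between the reactant and the product, each at its lowest located minimum; electronic energies in the gas phase are used throughout. From B3LYP-D3(BJ)/def2-SVP to ωB97M-V/def2-TZVP this step's reaction energy goes from -34.0 kcal/mol to -44.1 kcal/mol; the shift is -10.1 kcal/mol. For this class (134 counted steps), the median shift is -8.9 kcal/mol and eight of ten fall between -9.7 kcal/mol and -8.1 kcal/mol; this step, not one of those counted, lies under that span. For a further step in this class, the reaction energy at ωB97M-V/def2-TZVP is estimated as the one at B3LYP-D3(BJ)/def2-SVP less 8.9 kcal/mol, usually to within 0.8 kcal/mol, that span's farthest reach from its median; it is the shift's spread that the margin measures: how near either level comes to the true value is another matter. This step by the rule: -34.0 kcal/mol less 8.9 kcal/mol comes to -42.9 kcal/mol, against -44.1 kcal/mol at ωB97M-V/def2-TZVP, a gap of 1.2 kcal/mol, outside the margin; the rule aside, 10.1 kcal/mol separates the value at B3LYP-D3(BJ)/def2-SVP from the value at ωB97M-V/def2-TZVP.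

How often such an estimate holds was counted on some computed cases of the class; for further cases it may hold less often.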